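The bonds of this step change in a ring of four reacting atoms at the saddle point, and the reaction as drawn is `CNC(C)[CH:4]=[O:9].[H][H]>>CNC(C)[CH2:4][OH:9]`. Sorted by what happens to the bonds, this step stands with steps that start from two molecules, from a public data set, recomputed at one level, in which likewise a carbon-hydrogen bond forms, a hydrogen-oxygen bond forms, a hydrogen-hydrogen bond breaks and a carbon-oxygen double bond becomes a single bond. The sorting looks at the changing bonds and at which of them share an atom, at nothing beyond in the molecules; the members hold up to 9 non-hydrogen atoms. One molecule is an aldehyde: C4 is the carbonyl carbon, O9 its oxygen. C4 has three neighbours as drawn, namely O9, one hydrogen of its own and the next carbon of the chain. That next carbon carries a methyl group, a hydrogen and a secondary amine nitrogen, and the nitrogen bears one methyl group and one hydrogen. O9 bears nothing beyond C4. The other molecule is dihydrogen, just Ha and Hb joined to each other. Ha-Hb breaks, and its two atoms end up on the two ends of the carbonyl group: C4-Hb forms at the carbon and O9-Ha forms at the oxygen. C4-O9 drops to a single bond. At the saddle point the ring runs C4, O9, Ha, Hb and back to C4. New in the product are a second hydrogen on C4, now a methylene carbon, and a hydroxyl group at O9, and the aldehyde is now a primary alcohol. The two barriers are taken from the separated molecules; one level serves throughout, B3LYP-D3(BJ)/def2-SVP, for geometries and harmonic frequencies too; free energies are for ideal gases at 1 atm each, 298.15 K; in this class two molecules meet at the saddle point. To the electronic barrier are added the changes in zero-point energy and thermal enthalpy and the entropy term, which is minus the temperature times the change in entropy. In free energy the barrier of this step reads 76.5 kcal/mol, in electronic energy 66.2 kcal/mol: they differ by the correction, +10.3 kcal/mol. The entropy term alone comes to +9.1 kcal/mol: at the saddle point two molecules move as one unit, and free motion has turned into vibration. 44 steps of the class are counted: their median correction is +8.9 kcal/mol, and four of five run from +8.0 kcal/mol to +10.2 kcal/mol; this step's correction lies over that range. The rule to carry over: electronic barrier plus 8.9 kcal/mol gives the barrier in free energy, within 1.3 kcal/mol for at least four in five counted steps. Tried on this step: 66.2 kcal/mol and 8.9 kcal/mol add up to 75.1 kcal/mol; the calculation gives 76.5 kcal/mol: 1.4 kcal/mol off, outside the margin.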